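Which bonds have to be made and broken in `CO[C:8]1=[C:2]([N+](=O)[O-])[C@H:9]2CC[C@@H:4]1[C:3]2=[O:7]>>CO[C:8]1=[CH:4]CC[CH:9]=[C:2]1[N+](=O)[O-].[C-:3]#[O+:7]`? Two bonds break, C9-C3 and C4-C3, and you will find none that forms between atoms unbonded in the reactant. The rest is a change of bond order: C9-C2 rises to a double bond, C8-C4 rises to a double bond, and C2-C8 drops to a single bond. C3-O7, drawn double in the ketone, is drawn triple in the carbon monoxide that leaves.

Now read the reactant with your finger on the atoms. What is C3 attached to? It carries O7 and is bonded to C9 and C4, and to nothing else: C3 is a one-carbon bridge. C9 and C4 are the bridgeheads, and each bears one hydrogen. Two other bridges run between them: two methylene carbons on one side, and on the other C2 and C8, joined by the drawn double bond. The nitro group stands on C2, the methoxy group on C8. How many rings do you count? Leave out C3 and you walk round a six-membered ring of C8, C2, C9, the two methylene carbons and C4. Include C3, and each of the two other bridges closes a five-membered ring.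

What remains when C3 is gone? The six-membered ring stays, with the same six atoms. C9 now stands in a double bond to C2, and C4 in a double bond to C8, with the single bond C2-C8 between those two. The nitro group and the methoxy group stay on their carbons, which are now the two inner carbons of the diene. So the ring goes from one double bond to two, and the second product carries away C3 and O7.

How high is the pass that takes C3 and O7 out of the bridge?

Each number in a solvent rests on single points at the gas-phase geometries, in electronic energy at B3LYP-D3(BJ)/def2-SVP, and is set against the gas phase; the barrier is counted from the minimum at the reactant end of the path; up to 0.5 kcal/mol counts as about the same. For this step the calculation gives a barrier of 34.9 kcal/mol in the gas phase. Acetonitrile raises the barrier by 3.4 kcal/mol in the conductor-like model and raises it by 4.4 kcal/mol in SMD. Toluene raises the barrier by 1.9 kcal/mol in the conductor-like model and raises it by 2.7 kcal/mol in SMD. Acetonitrile leaves the barrier 1.5 kcal/mol above where toluene leaves it, both in the conductor-like model. The charges are IAO charges. The labelled atoms are C2, C8, C4 and C9 of the ring, the bridge carbon C3 and its oxygen O7, and at them C9-C3 and C4-C3 break, C9-C2 and C8-C4 rise to double bonds, C2-C8 drops to a single bond and C3-O7 is drawn triple in the product. The labelled atoms bear 0.44 e less charge, whatever its sign, at the transition state than at the reactant end of the path. In every 100 steps computed alike whose labelled atoms bear over 0.10 e less charge, signs aside, at the transition state, acetonitrile in the conductor-like model lowers the barrier in 31, raises it in 33 and leaves it about the same in 36: this step belongs to the 33 with the higher barrier; in SMD acetonitrile raises this step's barrier.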